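`[H]/[N:9]=[CH:6]/C(=O)O.C[CH2:7][CH2:8][OH:5]`

What does the step between an imine and an alcohol do to their bonds, and what barrier does it carry? Read from the drawing, a carboxylic acid group sits on the imine carbon C6, a hydrogen sits on its partner N9, and a hydroxyl group sits at the end of the propyl chain of the alcohol: `[H]/[N:9]=[CH:6]/C(=O)O.C[CH2:7][CH2:8][OH:5]>>[O:5]=[CH2:8].C[CH2:7][CH:6](C(=O)O)[NH2:9]`. What changes in this step is this: a carbon-carbon bond forms, a hydrogen-nitrogen bond forms, a carbon-carbon bond breaks, a hydrogen-oxygen bond breaks, a carbon-oxygen single bond becomes a double bond and a carbon-nitrogen double bond becomes a single bond; the class of this step holds steps that start from two molecules, taken from a public data set and computed anew, that share one pattern of such changes with it. The class takes in which changing bonds share an atom and leaves out all else in a structure; in size the members go up to 10 non-hydrogen atoms.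

One molecule, `[H]/[N:9]=[CH:6]/C(=O)O`, is the imine of glyoxylic acid: C6 bears one hydrogen and the carboxylic acid group and is double-bonded to N9, which bears one hydrogen. The other, `C[CH2:7][CH2:8][OH:5]`, is propyl alcohol: O5 bears H5 and is joined to the methylene carbon C8, which is joined to the methylene carbon C7, and C7 carries the terminal methyl group. C8-C7 breaks and O5-H5 breaks. C7-C6 forms, which joins C7 and its methyl group to C6, and H5-N9 forms. C8-O5 rises to a double bond and C6-N9 drops to a single bond. At the saddle point the reacting atoms C6, C7, C8, O5, H5 and N9 form a ring of six atoms. The products are `[CH2:8]=[O:5]`, formaldehyde, whose C8 bears two hydrogens and a double bond to O5, and `C[CH2:7][CH:6]([NH2:9])C(=O)O`, an amino acid, whose C6 now bears an ethyl group, an amino group, the carboxylic acid group and one hydrogen.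

Measured from the separated molecules, the two barriers share one level, B3LYP-D3(BJ)/def2-SVP, which also gave geometries and harmonic frequencies; each gas counts as ideal, 1 atm, 298.15 K; in this class two molecules meet at the saddle point. Three terms lead from the electronic barrier to the free energy of activation: zero-point energy, thermal enthalpy, and minus the temperature times the entropy, each as a change. A correction of +10.0 kcal/mol leads from this step's barrier of 53.5 kcal/mol in electronic energy to 63.5 kcal/mol in free energy. The entropy term alone comes to +12.4 kcal/mol: at the saddle point two molecules move as one unit, and free motion has turned into vibration. Over 129 counted steps of the class: a median correction of +11.1 kcal/mol, +9.9 kcal/mol to +12.4 kcal/mol for four in five; this step's correction lies inside that range. The rule to carry over: electronic barrier plus 11.1 kcal/mol gives the barrier in free energy, within 1.3 kcal/mol for at least four in five counted steps. Applied here the rule yields 64.6 kcal/mol, the calculation 63.5 kcal/mol; that leaves 1.1 kcal/mol, which is inside the margin. B3LYP-D3(BJ)/def2-SVP puts this step's electronic barrier too low: on the same geometries ωB97M-V/def2-TZVP gives 67.4 kcal/mol.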